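On the reacting carbons of `COC(=O)[C@]1(OC(C)=O)C[C@:9]2(C)[N:8]=[CH:7][C@H:6]1[N:4]=[N:1]2>>COC(=O)[C@]1(OC(C)=O)C[C:9](C)=[N:8][CH:7]=[CH:6]1.[N:4]#[N:1]`, C9 carries a methyl group and a methylene group, while C6 carries one hydrogen and adjoins a ring carbon that bears a methyl ester group and an acetoxy group. As drawn, from left to right, this step is a retro-Diels-Alder loss of dinitrogen from the bicyclic adduct of an azine and an alkene. The reactant `COC(=O)[C@]1(OC(C)=O)C[C@:9]2(C)[N:8]=[CH:7][C@H:6]1[N:4]=[N:1]2` is a bicycle in which three bridges of two atoms each link two bridgehead carbons. The bridgeheads are C6 and C9. One bridge is the nitrogen-nitrogen double bond N1-N4, with N1 on C9 and N4 on C6. A second bridge is the carbon-nitrogen double bond C7-N8, with N8 on C9 and C7 on C6. The third bridge consists of the methylene group and the carbon bearing the ester and acetoxy groups. On the way to the product side, C9-N1 and N4-C6 break. The atoms N1 and N4 make up the product `[N:4]#[N:1]`, dinitrogen, in which N1-N4 is a triple bond. C9-N8 rises to a double bond, C6-C7 rises to a double bond, and C7-N8 drops to a single bond. Neither product contains a bond between two atoms that are unbonded in the reactant. The other product, `COC(=O)[C@@]1(OC(C)=O)[CH:6]=[CH:7][N:8]=[C:9](C)C1`, is a monocycle of six ring atoms, one of them nitrogen. C6 and C9 are stereocentres as drawn in the reactant, and each is a doubly bonded ring carbon in `COC(=O)[C@@]1(OC(C)=O)C=CN=C(C)C1`. Both levels are run on one set of geometries, from B3LYP-D3(BJ)/def2-SVP; reaction energies are differences between the separate, relaxed molecules of the two sides; the comparison is of electronic energies in the gas phase. At M06-2X/def2-TZVP this step's reaction energy is -37.9 kcal/mol; at ωB97M-V/def2-TZVP it is -35.5 kcal/mol; the shift is +2.4 kcal/mol. Over 538 counted steps of this class, the median shift is +2.1 kcal/mol, with eight of ten between +1.8 kcal/mol and +2.5 kcal/mol; among those counted, this step lies inside that span. For a further step in this class, the class's rule gives that step's reaction energy at ωB97M-V/def2-TZVP as the one at M06-2X/def2-TZVP plus 2.1 kcal/mol, allowing 0.4 kcal/mol (how far that span reaches from its median); the margin is on the shift between the two levels alone, not on how accurate either level is. For this step the rule yields -37.9 kcal/mol plus 2.1 kcal/mol, that is -35.8 kcal/mol; the value computed at ωB97M-V/def2-TZVP is -35.5 kcal/mol, a gap of 0.3 kcal/mol, inside the margin.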